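Question: what path does the step `[N-:6]=[N+:7]=[O:3].C1CC([CH:2]=[CH2:9])C1>>C1CC([C@@H:2]2[O:3][N:7]=[N:6][CH2:9]2)C1` take, and how high is its barrier?

Two bonds have to be made, O3-C2 and N6-C9, and no bond is drawn as broken. O3-N7 drops to a single bond, and C2-C9 drops to a single bond. The three-atom chain `[N-:6]=[N+:7]=[O:3]` runs N6, N7, O3, with the formal negative charge on N6 and the formal positive charge on N7. The alkene `C1CC([CH:2]=[CH2:9])C1` has its double bond between C2 and C9: C2 carries a hydrogen and the four-membered carbon ring, and C9 is a methylene end. That four-membered ring is drawn alike on both sides of the arrow. In `C1CC([C@@H:2]2[O:3][N:7]=[N:6][CH2:9]2)C1` the ring of C2, O3, N7, N6 and C9 has five members: O3 is bonded to C2 and to N7, N6 is bonded to C9 and to N7, and N6-N7 is drawn double. Each end of the chain is thus joined to one end of the alkene.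

The step drawn here, read from left to right, is a 1,3-dipolar cycloaddition of nitrous oxide to an alkene.

Three things remain to be worked out from the path: the place of the transition state, the lengths of the two new bonds there, and the height of the barrier. The setting, unless another is named: electronic energy, B3LYP-D3(BJ)/def2-SVP, the gas phase, with a barrier measured from the complex of the two partners. Charges are IAO charges and bond orders are Wiberg bond orders in the IAO basis. The path has a single stage.

Where does the transition state lie? The transition state comes at 45% of the stretch of the path in which the bonds change. Judged by how far the bond changes have come, the transition state is early.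

What do O3-C2 and N6-C9 measure at that point, and how high does the energy stand there? 45% of the way along the stretch of the path in which the bonds change, the electronic energy at B3LYP-D3(BJ)/def2-SVP in the gas phase lies 25.4 kcal/mol above the complex of the two partners; O3-C2 measures 2.12 Å (bond order 0.31), N6-C9 measures 2.00 Å (0.45).

How high is the barrier? The climb comes out as a barrier of 25.4 kcal/mol at B3LYP-D3(BJ)/def2-SVP in the gas phase, in electronic energy, above the complex of the two partners. Beside it stands a barrier of 29.6 kcal/mol at ωB97M-V/def2-TZVP//B3LYP-D3(BJ)/def2-SVP in the gas phase, in electronic energy, above the complex of the two partners.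

Then O3, C2, N6 and C9 are again the atoms to look at. 96% of the way along the stretch of the path in which the bonds change, the electronic energy at B3LYP-D3(BJ)/def2-SVP in the gas phase lies 0.8 kcal/mol above the complex of the two partners; O3-C2 measures 1.61 Å (bond order 0.81), N6-C9 measures 1.52 Å (0.95).

The path goes on beyond the point at 96% of that stretch: the energy there is still 6.2 kcal/mol above the minimum at the product end of the path. The calculation gives a -5.4 kcal/mol reaction energy at B3LYP-D3(BJ)/def2-SVP in the gas phase, in electronic energy, between the minima at the two ends of the path.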